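`C[CH:8]([N:5]=O)[NH:9][CH2:6]O`

Look at the ring of four atoms in which everything happens: at the saddle point the reacting atoms N5, C8, N9 and C6 close up into that ring. Start from the reactant, `C[CH:8]([N:5]=O)[NH:9][CH2:6]O`. C8 carries a methyl group, the nitroso nitrogen N5 and the amine nitrogen N9, and N9 is joined in turn to C6, the methylene carbon that bears the hydroxyl group.

What has to change? C6-N5 forms. C6-N9 breaks, and C8-N5 breaks as well. C8-N9 rises to a double bond. What leaves the ring, then? Two molecules: the imine `[H]/N=C\C` and the nitroso alcohol `O=NCO`. The whole step reads `C[CH:8]([N:5]=O)[NH:9][CH2:6]O>>[H]/[N:9]=[CH:8]\C.O=[N:5][CH2:6]O`. In effect the nitroso group and the hydroxymethyl group, which sat on neighbouring atoms, end up bonded to each other.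

Now you need a convention for the energies. Here it is: barriers are counted from the minimum at the reactant end of the path; unless something else is named they are given in electronic energy, in the gas phase, at B3LYP-D3(BJ)/def2-SVP. The saddle point and the minima on both sides of it were optimised at that level, and each other level is a single point on those geometries.

How far does the barrier depend on the level that you name with it? Take the shifts one at a time. What does the second level do? In the calculation, set against B3LYP-D3(BJ)/def2-SVP, B3LYP/def2-SVP//B3LYP-D3(BJ)/def2-SVP moves the barrier, counted from the minimum at the reactant end of the path, by 0.4 kcal/mol, which counts as about the same, both in electronic energy in the gas phase. And the third level? Here the calculation says that, set against B3LYP-D3(BJ)/def2-SVP, ωB97M-V/def2-TZVP//B3LYP-D3(BJ)/def2-SVP raises the barrier, counted from the minimum at the reactant end of the path, by 8.3 kcal/mol, both in electronic energy in the gas phase.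

With the shifts in hand you can look at the barriers themselves, in the same order of levels: on the geometries optimised at B3LYP-D3(BJ)/def2-SVP, the saddle point's and those of the minima on both sides, the barrier in electronic energy above the minimum at the reactant end of the path in the gas phase comes to 61.5 kcal/mol at B3LYP-D3(BJ)/def2-SVP, 61.9 kcal/mol at B3LYP/def2-SVP and 69.8 kcal/mol at ωB97M-V/def2-TZVP.

What about the reaction energy between the two ends of the path? At the geometry's own level the calculation gives a reaction energy of 17.2 kcal/mol in electronic energy between the minima at the two ends of the path at B3LYP-D3(BJ)/def2-SVP in the gas phase. The second level yields a reaction energy of 15.3 kcal/mol in electronic energy between the minima at the two ends of the path at B3LYP/def2-SVP//B3LYP-D3(BJ)/def2-SVP in the gas phase. The third level comes out with a reaction energy of 15.9 kcal/mol in electronic energy between the minima at the two ends of the path at ωB97M-V/def2-TZVP//B3LYP-D3(BJ)/def2-SVP in the gas phase.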